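How high is the barrier in this single step: `[O-:1][C:5]([C@@H]1C[C@@](NC=N1)(COC(=O)c1cc(c[nH]1)Br)C)=O.C=C[CH2:6][Br:2]>>[CH2:6]([O:1][C:5]([C@@H]1C[C@](C)(COC(=O)c2cc(c[nH]2)Br)NC=N1)=O)C=C.[Br-:2]`? As drawn, the step is an SN2 attack on an alkyl halide by a carboxylate.

Read the drawing before trusting any figure. It demands two changes of bonding: O1-C6 forms, and C6-Br2 breaks. What sits on the reacting atoms? O1 carries the formal negative charge of the substrate and is bonded to C5, a carboxylate carbon that also bears a doubly bonded oxygen and a ring carbon. C6 is a methylene carbon carrying Br2 and a vinyl group. The ring of the substrate has six atoms, two of them nitrogen, and it carries a methyl group and, on the same ring carbon, a methylene linked to the ester of a bromopyrrole. In the products, O1 is the ester oxygen between C5 and C6, and Br2 is a bromide ion.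

What must be known first is the geometry of the two bonds. For reference, the calculation finds C6-Br2 of length 1.97 Å in the path's first minimum and an O1-C6 distance of 1.44 Å at the product end of the path. What do the two bonds look like at the saddle point? The computed structure shows lengths of 1.99 Å for O1-C6 and 2.52 Å for C6-Br2 in the transition structure.

Lengths alone leave open how much bonding is present, so a second measure is needed. Here, GFN2-xTB yielded the Wiberg bond orders and the charges. The two bonds stand at an O1-C6 bond order of 0.32 in the transition structure and a C6-Br2 bond order of 0.45. What of the bond that joins O1 to C5? The computed picture adds a C5-O1 bond order of 1.40.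

Which partner supplies the electrons for the new bond? The substrate has given up charge at the saddle point, and the allyl bromide has taken up charge at the saddle point.

That leaves the opening question, and a height needs its terms named. Both energies and geometries come from the neural network potential OrbMol v2. Throughout, gas-phase electronic energy is meant, counted from the partners' complex, where nothing else is named. How high, then, is this step? The computation shows a 19.3 kcal/mol barrier. The barrier rests on one initial conformer. The potential was fitted to ωB97M-V/def2-TZVPD.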